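`C[S@:4]([CH2:1][CH3:5])=[O:2]`

Which of H5-O2, H5-C5 and C1-S4 form and which break in `C[S@:4]([CH2:1][CH3:5])=[O:2]>>[CH2:5]=[CH2:1].C[S:4][OH:2]`?

The step drawn here, read from left to right, is a sulfoxide syn elimination.

H5-O2 is the one new bond on the product side; H5-C5 and C1-S4 are gone.

What stands on the left? One molecule, ethyl methyl sulfoxide, `[CH3:5][CH2:1][S@@:4](C)=[O:2]`. S4 carries a methyl group, the oxygen O2 and the ethyl group, whose methylene carbon C1 is the atom bound to sulfur. C5 is the methyl end of that ethyl group, and H5 is one of its three hydrogens.

What stands on the right? Two molecules: ethene, `[CH2:5]=[CH2:1]`, built from C5 and C1, and methanesulfenic acid, `C[S:4][OH:2]`, in which S4 bears a methyl group and O2, and O2 bears the former H5.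

What becomes of the links between the reacting atoms? C5-C1 rises to a double bond. The sulfur-oxygen bond is drawn double in the sulfoxide and single in the acid. S4 is drawn with a defined configuration in the sulfoxide and with none in the acid.

A reaction energy is the difference between the separate, relaxed molecules of the two sides; the geometries come from B3LYP-D3(BJ)/def2-SVP and stay the same at both levels; the energies are electronic, in the gas phase.

At B3LYP/def2-SVP this step's reaction energy is 9.4 kcal/mol; at B3LYP-D3(BJ)/def2-SVP it is 14.3 kcal/mol; that is a shift of +4.9 kcal/mol.

Over 87 counted steps of this class, the same change of level shifts the reaction energy by +7.5 kcal/mol in the median, by +6.2 kcal/mol to +11.4 kcal/mol in eight of ten; this step is among those counted and lies under that span.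

With a further step of this class in hand, add 7.5 kcal/mol to the value at B3LYP/def2-SVP, and the result estimates that step's reaction energy at B3LYP-D3(BJ)/def2-SVP; 3.9 kcal/mol is the margin (how far that span reaches from its median); it is the shift's spread that the margin measures: how near either level comes to the true value is another matter.

Worked on this step, 9.4 kcal/mol plus 7.5 kcal/mol makes 16.9 kcal/mol; at B3LYP-D3(BJ)/def2-SVP the calculation gives 14.3 kcal/mol, a gap of 2.6 kcal/mol, inside the margin; since the margin is the span's longer side, a step beyond the end nearer the median can still lie inside it.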